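Student: Which bonds have to be made and broken in `[N-:1]=[N+:6]=[O:4].CCC(=O)/[CH:7]=[CH:9]/C>>CCC(=O)[C@H:7]1[N:1]=[N:6][O:4][C@@H:9]1C`?

Tutor: Two bonds have to be made, O4-C9 and N1-C7. What gives way is one bond each of two double bonds: C9-C7 drops to a single bond, and O4-N6 drops to a single bond. As drawn, from left to right, this step is a 1,3-dipolar cycloaddition of nitrous oxide to an alkene.

Look at the left side. Nitrous oxide is a chain of three atoms, N1, N6 and O4, drawn with a double bond on each side of N6, a positive formal charge on N6 and a negative formal charge on N1. Its partner is an open-chain ketone of six carbons: an ethyl group stands on one side of the carbonyl carbon, and the alkene unit stands on the other. C7 carries one hydrogen and the carbonyl carbon; C9 carries one hydrogen and a methyl group, and the methyl group and the carbonyl carbon are drawn on opposite sides of the double bond.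

The right side is a single molecule, with a five-membered ring running from C7 through N1, N6, O4 and C9 back to C7. N1 and N6 share the ring's one double bond, and the product shows no formal charge on either. C7 and C9 are drawn as stereocentres.

A reaction energy is the difference between the separate, relaxed molecules of the two sides; the energies are electronic, in the gas phase; the two levels differ in how the energy is computed, not in the structures: the geometries are those of B3LYP-D3(BJ)/def2-SVP. At B3LYP/def2-SVP this step's reaction energy is -0.6 kcal/mol; at B3LYP-D3(BJ)/def2-SVP it is -5.4 kcal/mol: the reaction energy shifts by -4.8 kcal/mol. For this class (284 counted steps), shifts run from -6.1 kcal/mol to -4.0 kcal/mol in eight cases of ten, with a median of -5.0 kcal/mol; among those counted, this step lies inside that span. With a further step of this class in hand, the reaction energy at B3LYP-D3(BJ)/def2-SVP is estimated as the one at B3LYP/def2-SVP less 5.0 kcal/mol; 1.1 kcal/mol is the margin, that span's farthest reach from its median; what the margin covers is the shift's spread among the counted steps, not the error of either level. For this step the rule yields -0.6 kcal/mol less 5.0 kcal/mol, that is -5.6 kcal/mol, against -5.4 kcal/mol at B3LYP-D3(BJ)/def2-SVP; the difference, 0.2 kcal/mol, is inside the margin; taken over unchanged, the value at B3LYP/def2-SVP would lie 4.8 kcal/mol from the one at B3LYP-D3(BJ)/def2-SVP.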